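Which bonds have to be made and broken in `C[C:8]1=[CH:9][CH:1]=[C:3](c2ccoc2)[CH2:12][CH2:11]1.[CH:13]#[CH:7]>>C[c:8]1[cH:9][cH:1][c:3](-c2ccoc2)[cH:12][cH:11]1.[CH2:13]=[CH2:7]`? H12-C13 and H11-C7 have to form, and H12-C12 and C11-H11 have to break. C12 and C11 are neighbours in the ring that carries the methyl group on C8 and the furan ring on C3. C13 and C7 are the two carbons of the alkyne, joined by a triple bond on the left and by a double bond on the right. C12-C11 gains double-bond character. The step drawn here, read from left to right, is a transfer of two hydrogens from a cyclohexadiene to an alkyne, drawn as one step.

The drawing leaves the essentials open. How high is the saddle point between the two ends? Above what is that height counted? Does the answer stay put under another method, or in other surroundings? Each of these has to be settled on its own.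

A height needs a stated convention, and here unless something else is named, barriers are counted from the separated molecules and given in electronic energy, in the gas phase, at ωB97M-V/def2-TZVP//B3LYP-D3(BJ)/def2-SVP. The saddle point then carries a barrier that comes to 33.0 kcal/mol in electronic energy above the separated molecules at ωB97M-V/def2-TZVP//B3LYP-D3(BJ)/def2-SVP in the gas phase. Is that the one barrier of this step? A sceptic looks at the starting point next, since two partners offer two candidates: the molecules apart, and the complex that they form. With the complex as the zero, the calculation gives a barrier that comes to 36.4 kcal/mol in electronic energy above the complex of the two partners at ωB97M-V/def2-TZVP//B3LYP-D3(BJ)/def2-SVP in the gas phase.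

How far apart do the two zeros lie at the level that produced the geometries? Counted from the complex of the two partners the barrier in electronic energy at B3LYP-D3(BJ)/def2-SVP in the gas phase is 4.3 kcal/mol higher than counted from the separated molecules. Keep basis-set superposition in mind: with a double-zeta basis, partners that sit close use each other's basis functions, so the complex and the saddle point both come out a few kcal/mol too low relative to the separated molecules.

With the zero named, the next thing to ask is what other methods make of the same structures. In the calculation, the barrier in electronic energy above the separated molecules in the gas phase, always with the saddle point and the minima on both sides as optimised at B3LYP-D3(BJ)/def2-SVP, comes to 22.5 kcal/mol at B3LYP-D3(BJ)/def2-SVP, 29.5 kcal/mol at B3LYP/6-31G(d), 30.7 kcal/mol at ωB97X-D/6-311+G(d,p), 30.6 kcal/mol at ωB97X-D/def2-TZVP and 33.0 kcal/mol at ωB97M-V/def2-TZVP. What does each step away from the geometry's own level amount to? Set against B3LYP-D3(BJ)/def2-SVP, B3LYP/6-31G(d)//B3LYP-D3(BJ)/def2-SVP raises the barrier, counted from the separated molecules, by 7.0 kcal/mol; both barriers are in electronic energy in the gas phase. The two remaining comparisons run like this: set against B3LYP-D3(BJ)/def2-SVP, ωB97X-D/6-311+G(d,p)//B3LYP-D3(BJ)/def2-SVP raises the barrier, counted from the separated molecules, by 8.2 kcal/mol; both barriers are in electronic energy in the gas phase; and set against B3LYP-D3(BJ)/def2-SVP, ωB97X-D/def2-TZVP//B3LYP-D3(BJ)/def2-SVP raises the barrier, counted from the separated molecules, by 8.1 kcal/mol; both barriers are in electronic energy in the gas phase.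

What of the surroundings, the last thing left to test? One solvent, two continuum models: the barrier, counted from the separated molecules, rises by 1.2 kcal/mol on the way from the gas phase into a conductor-like polarizable continuum model of acetonitrile, at B3LYP-D3(BJ)/def2-SVP, in electronic energy; and the barrier, counted from the separated molecules, rises by 1.3 kcal/mol on the way from the gas phase into the SMD (solvation model based on density) continuum model of acetonitrile, at B3LYP-D3(BJ)/def2-SVP, in electronic energy. A second solvent, again with two models: the barrier, counted from the separated molecules, moves by 0.7 kcal/mol on the way from the gas phase into a conductor-like polarizable continuum model of toluene, at B3LYP-D3(BJ)/def2-SVP, in electronic energy: the two values count as about the same; and the barrier, counted from the separated molecules, moves by 0.8 kcal/mol on the way from the gas phase into the SMD (solvation model based on density) continuum model of toluene, at B3LYP-D3(BJ)/def2-SVP, in electronic energy: the two values count as about the same.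

Where does the step lead, once both hydrogens have arrived on the alkyne carbons? The geometry's own level gives a reaction energy that comes to -51.1 kcal/mol in electronic energy between the minima at the two ends of the path at B3LYP-D3(BJ)/def2-SVP in the gas phase. The calculation also finds a reaction energy that comes to -47.2 kcal/mol in electronic energy between the minima at the two ends of the path at ωB97M-V/def2-TZVP//B3LYP-D3(BJ)/def2-SVP in the gas phase.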